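`C=[C:6](C)[C:1](N)(C(=O)O)[C-:3]=[NH2+:9]`

C3-C6 has to be made and C1-C6 has to be broken: where do you find them in `C=[C:6](C)[C:1](N)(C(=O)O)[C-:3]=[NH2+:9]>>C=[C:6](C)/[C:3]([NH2:9])=[C:1](\N)C(=O)O`? What changes in this step is this: a carbon-carbon bond forms, a carbon-carbon bond breaks, a carbon-carbon single bond becomes a double bond and a carbon-nitrogen double bond becomes a single bond; the class of this step holds steps that start from one molecule, taken from a public data set and computed anew, that share one pattern of such changes with it. For the class it counts which bonds change and which of them share an atom, nothing else in the molecule; no member has more than 10 non-hydrogen atoms.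

Which atoms do you track? C1, C3, C6 and N9 are the four that react, so take them one at a time in the reactant. What is C1? It is a saturated carbon with four neighbours: the nitrogen of an amino group, the carbon of a carboxylic acid group, C3 and C6. C6 is an alkene carbon, bearing a methyl group and joined by a double bond to a terminal methylene. And C3? It carries no hydrogen and has two neighbours, C1 and N9; it bears the formal negative charge and is joined to N9 by a double bond. N9 bears two hydrogens and the formal positive charge, and the molecule as a whole is neutral.

Now follow C6. Which atom does it leave, and which does it reach? C1-C6 breaks and C3-C6 forms, and C6 takes its methyl and methylene groups across to the neighbouring carbon. In the same step, C1-C3 rises to a double bond and C3-N9 drops to a single bond. At the saddle point, C1, C3 and C6 form a three-membered ring, and N9 lies outside it.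

What is new in the product? C1 carries the amino and carboxylic acid groups at one end of the new double bond; C3, at the other end, carries C6 and N9, now a neutral amino group, and neither atom bears a formal charge.

Barriers from the minimum at the reactant end of the path, in electronic energy, in the gas phase, on geometries optimised at B3LYP-D3(BJ)/def2-SVP. The barrier of this step: 26.0 kcal/mol at B3LYP-D3(BJ)/def2-SVP; 30.7 kcal/mol at ωB97M-V/def2-TZVP; the move, +4.7 kcal/mol. In its class, 137 steps computed alike, the same change comes to +3.5 kcal/mol in the median and to between +1.8 kcal/mol and +5.4 kcal/mol in eight of ten: this step lies inside that span. To estimate the barrier at ωB97M-V/def2-TZVP of a next step computed alike, take its barrier at B3LYP-D3(BJ)/def2-SVP, add the median of the class and keep 1.9 kcal/mol as allowance; eight of ten or more of the counted steps lay inside. Left as it stands, this step's 26.0 kcal/mol at B3LYP-D3(BJ)/def2-SVP lies 4.7 kcal/mol from its barrier at ωB97M-V/def2-TZVP; adding the median gives 29.5 kcal/mol and leaves 1.2 kcal/mol: within the allowance. This step belongs to the 137 steps counted.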